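`COC[C:5]#[N+:6][S-:2].Fc1cccc([CH:9]=[O:4])c1`

C5-C9 and S2-O4 are the bonds to look for in this reaction, and you will find them on its right-hand side alone: `COC[C:5]#[N+:6][S-:2].Fc1cccc([CH:9]=[O:4])c1>>COC[C:5]1=[N:6][S:2][O:4][C@@H:9]1c1cccc(F)c1`. As drawn, from left to right, this step is a 1,3-dipolar cycloaddition of a nitrile sulfide to a carbonyl group. This way round is one of two ways in which these two partners could add; calculation alone does not settle which way such partners take in an experiment.

Take the left-hand partner. What is it? It is a chain of three reacting atoms: C5, N6 and S2. C5 is joined to N6 by a triple bond and also carries a methoxymethyl group, a methylene carbon with a methoxy oxygen on it. N6 bears a formal positive charge. S2 stands at the end of the chain, bonded to N6 alone, and bears a formal negative charge.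

And the other partner? It is meta-fluorobenzaldehyde. Its carbonyl carbon, C9, holds a double bond to O4, one hydrogen and a benzene ring, and on that ring the fluorine stands meta to C9.

What has to happen at these atoms? C5-C9 forms, a new carbon-carbon bond between the nitrile sulfide and the carbonyl carbon. S2-O4 forms at the other end of the chain, joining the sulfur to the carbonyl oxygen. Does anything have to break? As drawn, no bond is lost outright. C5-N6, a triple bond in the nitrile sulfide, is drawn as a double bond in the product, and C9-O4 drops to a single bond.

What is new in the product? You now have a five-membered ring in which S2 is bonded to both N6 and O4, and the formal charges are gone. C9 has become a stereocentre, its four different neighbours being hydrogen, O4, C5 and the fluorinated ring.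

In this class two molecules meet at the saddle point; level, geometries and harmonic frequencies: B3LYP-D3(BJ)/def2-SVP; ideal gases, 298.15 K, 1 atm each; barriers count from the separated molecules. Three terms lead from the electronic barrier to the free energy of activation: zero-point energy, thermal enthalpy, and minus the temperature times the entropy, each as a change. The correction of +14.6 kcal/mol carries this step's electronic barrier, 11.6 kcal/mol, to the barrier in free energy, 26.2 kcal/mol. By itself the entropy term is +14.2 kcal/mol: two molecules that moved freely are one unit at the saddle point, and that motion is now vibration. 52 steps counted for the class: a median correction of +13.8 kcal/mol, four in five between +12.3 kcal/mol and +15.1 kcal/mol; this step's correction lies inside that range. On a further step of the class add 13.8 kcal/mol to the electronic barrier and keep a margin of 1.5 kcal/mol: that held in at least four of five counted steps. 11.6 kcal/mol plus 13.8 kcal/mol makes 25.4 kcal/mol; computed: 26.2 kcal/mol; the gap, 0.8 kcal/mol, lies inside the margin.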